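`COC(OC)[C:4]1=[CH:3][CH2:9][N:1]=[N:6][CH2:2]1`

Bonds to track, by label: C9-N1 and C2-N6, in `COC(OC)[C:4]1=[CH:3][CH2:9][N:1]=[N:6][CH2:2]1>>COC(OC)[C:4]([CH:3]=[CH2:9])=[CH2:2].[N:1]#[N:6]`.

The step drawn here, read from left to right, is a retro-Diels-Alder loss of dinitrogen from a 3,6-dihydropyridazine to a diene.

Both of those bonds break, and no pair of atoms that stand apart in the reactant is bonded on the product side. The reactant is a six-membered ring of four carbons and two neighbouring nitrogens, with one dimethoxymethyl group as its sole substituent. Going round it by label: C4 carries that group and is double-bonded to C3, which bears one hydrogen; C3 is singly bonded to C9, a methylene carbon; C9 is joined to N1; N1 is double-bonded to N6; N6 is joined to C2, a second methylene carbon; and C2 closes back to C4. Neither nitrogen carries a hydrogen or a substituent. The product side has two molecules. One is dinitrogen, N1 and N6 joined by a triple bond and bonded to nothing else. The other is an open-chain diene: C9-C3 rises to a double bond, C4-C2 rises to a double bond, and C3-C4 drops to a single bond. The dimethoxymethyl group stands on C4, an inner carbon of the diene, and C9 and C2 are its two methylene ends.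

The energies are electronic, in the gas phase; both levels are run on one set of geometries, from B3LYP-D3(BJ)/def2-SVP; reaction energies are differences between the separate, relaxed molecules of the two sides. This step's reaction energy is -28.7 kcal/mol at B3LYP-D3(BJ)/def2-SVP and -34.4 kcal/mol at B3LYP-D3(BJ)/def2-TZVP: the reaction energy shifts by -5.7 kcal/mol. Among the 345 steps counted for this class, the shift has a median of -6.1 kcal/mol, eight of ten from -6.6 kcal/mol to -5.5 kcal/mol; among those counted, this step lies inside that span. On a further step of the class, the class's rule gives its reaction energy at B3LYP-D3(BJ)/def2-TZVP as the one at B3LYP-D3(BJ)/def2-SVP less 6.1 kcal/mol; the margin is 0.6 kcal/mol, as far as that span reaches from the median; such a margin covers the move from one level to the other and says nothing of the error left at the second. On this step: -28.7 kcal/mol less 6.1 kcal/mol gives -34.8 kcal/mol; the calculation at B3LYP-D3(BJ)/def2-TZVP has -34.4 kcal/mol, a gap of 0.4 kcal/mol, inside the margin.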